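The reactant `C[C@H:3]1[NH:7][CH2:9][C:2]1=O` is a four-membered ring made of C3, C2, C9 and N7. C3 carries a methyl group and the hydrogen H3, and it is bonded to both the carbonyl carbon C2 and the nitrogen N7. C9 is a methylene group that links C2 to N7. In the product `[CH2+]NC(C)=C[O-]` the ring is open. The labelled reaction `C[C@@H:3]1[C:2](=O)[CH2:9][NH:7]1>>C[C:3](=[CH:2][O-])[NH:7][CH2+:9]` shows what has to happen: C9-C2 breaks, C3-H3 breaks, and C2-H3 forms. As drawn, the product has a double bond between C3 and C2, a negative formal charge on the oxygen, now singly bonded to C2, and a positive formal charge on C9, which remains attached to N7.

From the structures the forecaster reasoned that the opening would create separated charges in a small molecule with nothing around it to support them. It thought that such a product should sit high above the closed ring, so the transition state would be late and the barrier would be large. The forecaster pictured the ring bond between the methylene carbon and the carbonyl carbon as the weak one, which should stretch at the outset and build negative character on the carbonyl carbon. That carbon would then pull the hydrogen across from its neighbour. The forecaster held that the hydrogen's departure and arrival should be a single shift over a short distance, so that these two bond changes would go hand in hand. With cleavage and migration separated in this way, the path was expected to show two stages through one transition state.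

Two conventions are needed to follow the path. For the bonds, by bond order is meant the Wiberg bond order in the IAO basis. For the energies, the level is B3LYP-D3(BJ)/def2-SVP in the gas phase and the energies are given in electronic energy, unless something else is named; a barrier is counted from the minimum at the reactant end of the path.

What does the molecule look like at the top of the path, and where is H3 there? The calculation gives the following position: at 23% of the stretch of the path in which the bonds change the electronic energy at B3LYP-D3(BJ)/def2-SVP in the gas phase is 47.4 kcal/mol above the minimum at the reactant end of the path, with C2-H3 at 1.25 Å (bond order 0.59), C9-C2 at 1.62 Å (0.84), C3-H3 at 1.70 Å (0.23). On the location of the saddle point, the blind forecast that the transition state would be late does not hold: judged by how far the bond changes have come, the transition state is central.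

The height of this point is the barrier of the step. The calculation gives a 47.4 kcal/mol barrier in electronic energy above the minimum at the reactant end of the path at B3LYP-D3(BJ)/def2-SVP in the gas phase. A single-point energy on the same geometry gives a 49.9 kcal/mol barrier in electronic energy above the minimum at the reactant end of the path at ωB97M-V/def2-TZVP//B3LYP-D3(BJ)/def2-SVP in the gas phase. On the height, the blind forecast of 52.0 kcal/mol for the barrier in electronic energy above the minimum at the reactant end of the path at B3LYP-D3(BJ)/def2-SVP in the gas phase came out 4.6 kcal/mol too high.

The next thing to look at is how the three changing bonds are ordered relative to one another. For the two bonds to hydrogen, the blind forecast that the two bonds would change together along the path holds: along the path C3-H3 and C2-H3 change together. For the ring bond against the hydrogen transfer, the calculation finds that along the path C9-C2 lags behind C2-H3. The same comparison can be made with the bond that H3 leaves: along the path C9-C2 lags behind C3-H3. The blind forecast that the ring bond would give way before the hydrogen moved therefore does not hold.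

What remains is the product end of the stretch, where the distance between the methylene carbon and the former carbonyl carbon is the quantity to watch. There, at 98% of the stretch of the path in which the bonds change the electronic energy at B3LYP-D3(BJ)/def2-SVP in the gas phase is 32.2 kcal/mol above the minimum at the reactant end of the path, with C2-H3 at 1.13 Å (bond order 0.86), C9-C2 at 2.33 Å (0.16), C3-H3 at 2.12 Å (0.01). On the overall form of the path, the blind forecast that the path would run in two stages holds: the path runs in two stages through a single transition state, with no minimum between them.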